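What does this step do, `C[SiH:7](C)[CH2:2][C:4](c1ccccc1F)=[O:9]>>C[SiH:7](C)[O:9][C:4](c1ccccc1F)=[CH2:2]`, and how high is its barrier?

Let us begin with what the drawing shows. On the left, Si7 carries two methyl groups and a hydrogen, and it is bonded to the methylene carbon C2. C2 is joined to the carbonyl carbon C4, and C4 carries the carbonyl oxygen O9 and a phenyl ring with a fluorine in the ortho position. On the right, Si7 keeps its methyl groups and its hydrogen but sits on O9. Comparing the two sides, Si7-O9 forms and Si7-C2 breaks, while C2-C4 rises to a double bond and C4-O9 drops to a single bond.

As drawn, from left to right, this step is a 1,3-shift of a silyl group from carbon to oxygen.

Before we look at any numbers, consider the reasoning from the structures alone. From the structures, a forecaster reasoned that silicon would readily expand its coordination. It reasoned that O9 would begin bonding to Si7 while Si7-C2 was still largely intact. Only then should Si7-C2 lengthen and release, so Si7-O9 was expected to change before Si7-C2. The forecaster argued that silicon could hold both partners at once, so the path should run in one stage with a single transition state and no intermediate. The transition state should be central, since the product should be of comparable stability and neither bond should be complete at the saddle point. The forecaster reasoned that the barrier would come from the loss of a strong silicon-carbon bond before the silicon-oxygen bond was complete.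

Now we can turn to the calculation. What follows is electronic energy at B3LYP-D3(BJ)/def2-SVP in the gas phase wherever nothing else is named, with each barrier counted from the minimum at the reactant end of the path. Bond orders are Wiberg bond orders in the IAO basis.

The shape of the path: the blind forecast that the path would run in one stage holds: the path runs in one stage.

Keep your eye on Si7-O9 and Si7-C2 as we walk along it. 51% into the stretch of the path in which the bonds change, the electronic energy at B3LYP-D3(BJ)/def2-SVP in the gas phase stands at 33.1 kcal/mol above the minimum at the reactant end of the path; Si7-O9 is 1.96 Å long (bond order 0.40), Si7-C2 is 2.26 Å long (0.39).

Where does the transition state lie? The transition state comes at 52% of the stretch of the path in which the bonds change. On its place along the path, the blind forecast that the transition state would be central holds: judged by how far the bond changes have come at the transition state, 54% on average (under 40% early, over 60% late), the transition state is central; the per cent of the stretch says where it lies on the way, which is another measure.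

So how high is the barrier you asked about? The calculation finds a barrier of 28.7 kcal/mol in electronic energy above the minimum at the reactant end of the path at ωB97M-V/def2-TZVP//B3LYP-D3(BJ)/def2-SVP in the gas phase. Beside it stands a barrier of 33.1 kcal/mol in electronic energy above the minimum at the reactant end of the path at B3LYP-D3(BJ)/def2-SVP in the gas phase. The blind forecast of 28.0 kcal/mol for the barrier in electronic energy above the minimum at the reactant end of the path at B3LYP-D3(BJ)/def2-SVP in the gas phase came out 5.1 kcal/mol too low.

And do Si7-O9 and Si7-C2 change together or one after the other? Si7-O9 reaches half of its change at 50% of the stretch of the path in which the bonds change, and Si7-C2 reaches half of its change at 50% of that stretch. The blind forecast that Si7-O9 would change before Si7-C2 along the path stays open: the calculation does not settle it.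

Now return to Si7-O9 and Si7-C2 once more. 100% into the stretch of the path in which the bonds change, the electronic energy at B3LYP-D3(BJ)/def2-SVP in the gas phase stands at 12.6 kcal/mol above the minimum at the reactant end of the path; Si7-O9 is 1.74 Å long (bond order 0.70), Si7-C2 is 2.77 Å long (0.03).

The point at 100% of that stretch is not the path's end: its energy stands 18.0 kcal/mol above the minimum at the product end of the path. The step comes with a reaction energy of -5.4 kcal/mol in electronic energy between the minima at the two ends of the path at B3LYP-D3(BJ)/def2-SVP in the gas phase. At this level, the product lies lower in energy than the forecaster's guess of comparable stability suggested.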